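Which bonds change when this bridged ketone gives up its carbonyl group, and how high is the barrier?

Let's take it patiently, and begin with the groups on and next to the reacting atoms in the reaction as drawn: `CCC[C:6]1=[C:5](C(F)(F)F)[C@H:7]2CC[C@@H:9]1[C:8]2=[O:2]>>CCC[C:6]1=[CH:9]CC[CH:7]=[C:5]1C(F)(F)F.[C-:8]#[O+:2]`. The step drawn here, read from left to right, is a cheletropic loss of carbon monoxide from a cyclic ketone to a diene.

In the reactant, the carbonyl carbon C8 carries O2 by a double bond and forms a one-atom bridge between C7 and C9. Each of those two bridgehead carbons bears one hydrogen and one methylene group, and the two methylene groups are bonded to each other. C7 is also bonded to C5, which bears the trifluoromethyl group, and C9 to C6, which bears the propyl chain. C5 and C6 share a double bond. Leaving out C8, the carbons C5, C6, C7, C9 and the two methylene carbons make up a six-membered ring. The two bonds to C8 are therefore different as drawn: one runs to the carbon beside the trifluoromethyl-bearing C5, the other to the carbon beside the propyl-bearing C6.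

C7-C8 and C9-C8 break, and C8 leaves with O2 as carbon monoxide, drawn with a triple bond, a negative formal charge on C8 and a positive one on O2. C7-C5 rises to a double bond, C6-C9 rises to a double bond, and C5-C6 drops to a single bond. C7 and C9 are stereocentres in the ketone; in the diene, neither is.

Nothing was optimised in a solvent model: the gas-phase geometries are kept, and the energy in such a model is computed on them as they are; every barrier here is an electronic energy at B3LYP-D3(BJ)/def2-SVP; barriers are heights above the reactant at its lowest located minimum. The barrier of this step is 35.7 kcal/mol in the gas phase, 36.7 kcal/mol in a conductor-like polarizable continuum model of toluene, and the shift is +1.0 kcal/mol. Among the steps counted for the class, 453 in all, the same change of medium shifts the barrier by +1.1 kcal/mol in the median, and by +0.6 kcal/mol to +1.4 kcal/mol in eight of ten; this step belongs to those counted and lies within that span. Turning to a further step of this class, the barrier in the gas phase plus 1.1 kcal/mol serves as the estimate of the one in the conductor-like model of toluene; the margin on that is 0.5 kcal/mol, the span's greatest distance from the median; the margin takes up the spread of the shift: how near a continuum model comes to a real solvent is another matter. On the present step 35.7 kcal/mol plus 1.1 kcal/mol comes out at 36.8 kcal/mol; the calculation in the conductor-like model of toluene gives 36.7 kcal/mol; the gap, 0.1 kcal/mol, lies inside the margin; with nothing added the gap would be 1.0 kcal/mol.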